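At the reactant end of the path, before any bond has started to change, there are just two molecules, `CC(C)C(=O)C=C=O` and `CC#CC`. The step as drawn, with its labels, is `CC(C)[C:5](=[O:7])[CH:10]=[C:3]=[O:6].C[C:2]#[C:9]C>>CC(C)[c:5]1[o:7][c:2](C)[c:9](C)[c:3](=[O:6])[cH:10]1`. The step drawn here, read from left to right, is a [4+2] cycloaddition of an alpha-oxoketene with an alkyne to a 4H-pyran-4-one.

In `CC(C)[C:5](=[O:7])[CH:10]=[C:3]=[O:6]` an isopropyl group is bonded to C5. C5 also carries a double bond to O7 and a single bond to C10. O7 has nothing on it besides C5. C10 carries one hydrogen and a double bond to C3. C3 carries a double bond to O6 and has no other group on it. Read along the chain, O7, C5, C10 and C3 are the four atoms of this molecule that take part in the ring closure. In `C[C:2]#[C:9]C` the reacting atoms are C2 and C9, joined by a triple bond. Each of them bears one methyl group and nothing else.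

Two bonds form between the molecules: O7-C2 joins the oxygen of the chain to one alkyne carbon, and C3-C9 joins the end carbon of the chain to the other alkyne carbon. No atom leaves; every atom of both molecules ends up in the product. Inside the chain, O7-C5 drops to a single bond, C5-C10 rises to a double bond, and C10-C3 drops to a single bond. Between the alkyne carbons, C2-C9 drops to a double bond. O6 stays on C3 as a carbonyl oxygen.

The product, `CC(C)[c:5]1[o:7][c:2](C)[c:9](C)[c:3](=[O:6])[cH:10]1`, is a six-membered ring of one oxygen and five carbons. Going round it from the oxygen, there is O7, then C2 with its methyl group, C9 with its methyl group, C3 with its carbonyl oxygen O6, C10 with its hydrogen, C5 with the isopropyl group, and back to O7. O7 thus has C5 with the isopropyl group on one side and C2 with a methyl group on the other. The two methyl groups stand on neighbouring ring carbons, C2 and C9. The only hydrogen on the ring is on C10, between C3 and C5.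

A bond's progress is the share made of its change in Wiberg bond order from end to end of the path; the energies, electronic, in the gas phase, at B3LYP-D3(BJ)/def2-SVP, count from the complex of the two partners. The barrier comes to 20.2 kcal/mol, the reaction energy to -54.9 kcal/mol. At the saddle point O7-C2 measures 2.36 Å (bond order 0.12) and C3-C9 measures 1.92 Å (bond order 0.44). The 102 steps of its class, computed alike, have a median of 24% for how far the two forming bonds have come at the saddle point, and eight of ten lie between 15% and 27%; here it is 27% on the mean: this step lies at the upper edge of that span, within a point of its end. Halved at the median of their reaction energies, -58.8 kcal/mol, these steps show a median of 21% at the saddle points of the more downhill half and of 26% in the other half: in this class the bonds have come less far at the saddle points of the more downhill steps; this step is of the less downhill half. Three classes computed alike, in the order of their median reaction energies, each with that median and with the median of how far the bonds have come at its saddle points: this step's own class, 102 steps: -58.8 kcal/mol, 24%; 32 steps of the kind a cycloreversion of a primary ozonide to a carbonyl oxide and a carbonyl compound: -10.1 kcal/mol, 54%; 75 steps of the kind a 1,3-dipolar cycloaddition of nitrous oxide to an alkene: +0.9 kcal/mol, 42%. Of every 100 steps of this step's class 0 have the bond in O7-C2's place further along at the saddle point, 81 the one in C3-C9's place, and in 19 the two are level or no call can be made; in this step C3-C9 is the further along. Eight of ten or more of the steps of this step's class keep within 9 points of its median; allow for as much on a next step of the class; less far the more downhill that next step is. At the more reliable ωB97M-V/def2-TZVP the median reaction energy for the 1,3-dipolar cycloaddition of nitrous oxide to an alkene would be about -5 kcal/mol in place of +0.9 kcal/mol, so over half of the steps counted for it are downhill, not uphill.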